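Question: for the fragmentation `C[C:9](C)([C:5]#N)[CH:8](O)[OH:2]>>C[C:9](C)=[CH:8]O.N#[C:5][OH:2]`, how far does the computed barrier differ between the levels applied to one set of optimised structures?

The bonds come before any energy. O2-C5 forms. C9-C5 breaks, and C8-O2 breaks as well. C9-C8 rises to a double bond. In the reactant `C[C:9](C)([C:5]#N)[CH:8](O)[OH:2]`, C9 carries two methyl groups, the cyano carbon C5 and the carbon C8, and C8 in turn carries two hydroxyl groups, one of them with the oxygen O2. The hydroxyl group of O2 therefore leaves C8 and ends on C5, while C5 with its nitrogen leaves C9. What remains of the carbon skeleton is `C[C:9](C)=[CH:8]O`, and the departing fragment is `N#[C:5][OH:2]`. At the saddle point the reacting atoms O2, C5, C9 and C8 form a ring of four atoms.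

The saddle point and the minima on both sides were optimised at B3LYP-D3(BJ)/def2-SVP in the gas phase; the other levels are single points on those geometries. For the energies one convention applies: barriers are counted from the minimum at the reactant end of the path; unless something else is named they are given in electronic energy, in the gas phase, at B3LYP-D3(BJ)/def2-SVP.

Two questions are open. What does the dispersion term do to the height of this saddle point? What does the change of level do to it?

On the dispersion term, at B3LYP-D3(BJ)/def2-SVP, in electronic energy, the D3(BJ) dispersion term moves the barrier, counted from the minimum at the reactant end of the path, by 0.1 kcal/mol, which counts as about the same. As for the other level, going from B3LYP-D3(BJ)/def2-SVP to M06-2X/def2-TZVP//B3LYP-D3(BJ)/def2-SVP, in electronic energy in the gas phase, raises the barrier, counted from the minimum at the reactant end of the path, by 9.0 kcal/mol.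

How high, then, is the barrier at each level? In the calculation, on the geometries optimised at B3LYP-D3(BJ)/def2-SVP, the saddle point's and those of the minima on both sides, the barrier in electronic energy above the minimum at the reactant end of the path in the gas phase comes to 73.6 kcal/mol at B3LYP-D3(BJ)/def2-SVP, 73.5 kcal/mol at B3LYP/def2-SVP and 82.6 kcal/mol at M06-2X/def2-TZVP.

How do the products lie relative to the reactant? The level of the geometries yields a reaction energy in electronic energy between the minima at the two ends of the path at B3LYP-D3(BJ)/def2-SVP in the gas phase that comes to 21.4 kcal/mol. With the dispersion term left out, the two ends of the path are separated by a reaction energy in electronic energy between the minima at the two ends of the path at B3LYP/def2-SVP//B3LYP-D3(BJ)/def2-SVP in the gas phase that comes to 19.6 kcal/mol. The remaining single points give a reaction energy in electronic energy between the minima at the two ends of the path at M06-2X/def2-TZVP//B3LYP-D3(BJ)/def2-SVP in the gas phase that comes to 26.6 kcal/mol.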